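Five atoms make up the ring in which the bonds change, and the step that closes it is drawn as `[CH:8]#[N+:3][O-:6].C/[CH:9]=[N:1]/c1ccccc1>>C[C@@H:9]1[O:6][N:3]=[CH:8][N:1]1c1ccccc1`. The step drawn here, read from left to right, is a 1,3-dipolar cycloaddition of a nitrile oxide to an imine. In one molecule, `[CH:8]#[N+:3][O-:6]`, C8 carries one hydrogen and is triply bonded to N3, which bears a positive formal charge and holds O6, which bears a negative one. In the other, `C/[CH:9]=[N:1]/c1ccccc1`, C9 carries a methyl group and is doubly bonded to N1, and N1 carries the phenyl ring. Two bonds form, C8-N1 and O6-C9. N1-C9 drops to a single bond, and C8-N3, drawn triple on the left, stands as a double bond in the product.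

How high is the saddle point above the two separated molecules? And does that height remain one number once the kind of energy and the level of theory change?

The discussion below stays with a single saddle point, quoted in several correct ways. Throughout, the level is ωB97M-V/def2-TZVP//B3LYP-D3(BJ)/def2-SVP in the gas phase and the energies are given in electronic energy, unless something else is named; a barrier is counted from the separated molecules. On that convention the step has an 11.6 kcal/mol barrier in electronic energy above the separated molecules at ωB97M-V/def2-TZVP//B3LYP-D3(BJ)/def2-SVP in the gas phase.

Counting the zero-point energy, the step shows a 13.2 kcal/mol barrier in electronic energy with zero-point energy above the separated molecules at ωB97M-V/def2-TZVP//B3LYP-D3(BJ)/def2-SVP in the gas phase. For the method of the geometries, going from electronic energy to electronic energy with zero-point energy at B3LYP-D3(BJ)/def2-SVP in the gas phase raises the barrier, counted from the separated molecules, by 1.6 kcal/mol. The enthalpy of activation is the difference in enthalpy between the transition state and the reactants. Next comes a 12.2 kcal/mol barrier in enthalpy above the separated molecules at ωB97M-V/def2-TZVP//B3LYP-D3(BJ)/def2-SVP in the gas phase. Going from electronic energy to enthalpy at B3LYP-D3(BJ)/def2-SVP in the gas phase moves the barrier, counted from the separated molecules, by 0.6 kcal/mol, which counts as about the same.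

Free energy is the following kind. The harmonic treatment gives a 24.3 kcal/mol barrier in free energy (harmonic, 1 atm) above the separated molecules at ωB97M-V/def2-TZVP//B3LYP-D3(BJ)/def2-SVP in the gas phase. Going from electronic energy to free energy (harmonic, 1 atm) at B3LYP-D3(BJ)/def2-SVP in the gas phase raises the barrier, counted from the separated molecules, by 12.7 kcal/mol. Treating the low modes after Grimme, the step shows a 24.7 kcal/mol barrier in free energy (low modes after Grimme, 1 atm) above the separated molecules at ωB97M-V/def2-TZVP//B3LYP-D3(BJ)/def2-SVP in the gas phase. Going from electronic energy to free energy (low modes after Grimme, 1 atm) at B3LYP-D3(BJ)/def2-SVP in the gas phase raises the barrier, counted from the separated molecules, by 13.1 kcal/mol. The standard state is the final variable in this series. Changing it in the harmonic treatment yields a 22.4 kcal/mol barrier in free energy (harmonic, 1 M) above the separated molecules at ωB97M-V/def2-TZVP//B3LYP-D3(BJ)/def2-SVP in the gas phase. Going from electronic energy to free energy (harmonic, 1 M) at B3LYP-D3(BJ)/def2-SVP in the gas phase raises the barrier, counted from the separated molecules, by 10.8 kcal/mol. With the low modes after Grimme, the same change yields a 22.8 kcal/mol barrier in free energy (low modes after Grimme, 1 M) above the separated molecules at ωB97M-V/def2-TZVP//B3LYP-D3(BJ)/def2-SVP in the gas phase. Going from electronic energy to free energy (low modes after Grimme, 1 M) at B3LYP-D3(BJ)/def2-SVP in the gas phase raises the barrier, counted from the separated molecules, by 11.2 kcal/mol.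

The level of theory is the other variable here, and the electronic energy is again the quantity in view. Keeping the structures of the saddle point and of the minima on both sides as B3LYP-D3(BJ)/def2-SVP gave them, the barrier in electronic energy above the separated molecules in the gas phase is 8.0 kcal/mol at B3LYP-D3(BJ)/def2-SVP, 10.5 kcal/mol at B3LYP-D3(BJ)/def2-TZVP, 8.2 kcal/mol at PBE0-D3(BJ)/def2-SVP, 14.0 kcal/mol at ωB97X-D/def2-TZVP and 11.6 kcal/mol at ωB97M-V/def2-TZVP. Each method can also be set against the one that produced the geometries. Taking the basis set first, going from B3LYP-D3(BJ)/def2-SVP to B3LYP-D3(BJ)/def2-TZVP//B3LYP-D3(BJ)/def2-SVP, in electronic energy in the gas phase, raises the barrier, counted from the separated molecules, by 2.5 kcal/mol. For a change of functional, going from B3LYP-D3(BJ)/def2-SVP to PBE0-D3(BJ)/def2-SVP//B3LYP-D3(BJ)/def2-SVP, in electronic energy in the gas phase, moves the barrier, counted from the separated molecules, by 0.2 kcal/mol, which counts as about the same. The remaining comparison is this one: going from B3LYP-D3(BJ)/def2-SVP to ωB97X-D/def2-TZVP//B3LYP-D3(BJ)/def2-SVP, in electronic energy in the gas phase, raises the barrier, counted from the separated molecules, by 6.0 kcal/mol.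

Where does the step lead? It ends at the ring `C[C@@H]1ON=CN1c1ccccc1`. The step shows a reaction energy in electronic energy between the minima at the two ends of the path at B3LYP-D3(BJ)/def2-SVP in the gas phase that comes to -33.8 kcal/mol. The path has a reaction energy in electronic energy between the minima at the two ends of the path at ωB97M-V/def2-TZVP//B3LYP-D3(BJ)/def2-SVP in the gas phase that comes to -38.8 kcal/mol.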